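Start with the ring in which the bonds change, and check it against the drawing: `[CH2:5]=[S+:4][O-:8].C[C:3](C)=[CH:1]C(F)(F)F>>C[C:3]1(C)[CH2:5][S:4][O:8][C@H:1]1C(F)(F)F`. Five atoms form that ring at the transition state, C5, S4, O8, C1 and C3, and the shape is endo. The step drawn here, read from left to right, is a 1,3-dipolar cycloaddition of a sulfine (a thiocarbonyl oxide) to an alkene.

What does the drawing itself establish? On the left, C5 is a methylene end, double-bonded to S4. S4 carries the positive formal charge and O8 the negative one. In the other molecule, C3 carries two methyl groups, while C1 carries a hydrogen and the trifluoromethyl group. Which atoms meet which? The product answers that: the new bonds are C5-C3 and O8-C1. S4 gains no new partner and stays in the ring between C5 and O8. Is anything else touched? C5-S4 drops to a single bond, and C3-C1 drops to a single bond. S4-O8 is drawn single on both sides of the arrow. C1 is drawn with a defined configuration in the product.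

The drawing gives atoms and connections. Distances and heights have to come from the calculation, and each needs its terms stated. Barriers are counted from the complex of the two partners; unless something else is named they are given in electronic energy, in the gas phase, at B3LYP-D3(BJ)/def2-SVP. Bond orders are Wiberg bond orders in the IAO basis.

How far apart do C5 and C3 stand, and O8 and C1? In the calculation, 3% into the stretch of the path in which the bonds change, the electronic energy at B3LYP-D3(BJ)/def2-SVP in the gas phase stands at 9.2 kcal/mol above the complex of the two partners; C5-C3 is 2.69 Å long (bond order 0.06), O8-C1 is 2.50 Å long (0.06).

Where does the transition state lie? On the computed path, the transition state lies at 43% of the stretch of the path in which the bonds change. Judged by how far the bond changes have come, the transition state is early.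

How high is that transition state, and does one figure deserve trust? The climb to it has a barrier of 18.5 kcal/mol in electronic energy above the complex of the two partners at B3LYP-D3(BJ)/def2-SVP in the gas phase. Beside it stands a barrier of 28.2 kcal/mol in electronic energy above the complex of the two partners at ωB97M-V/def2-TZVP//B3LYP-D3(BJ)/def2-SVP in the gas phase.

Do C5-C3 and O8-C1 change together, or one after the other? C5-C3 reaches half of its change at 50% of the stretch of the path in which the bonds change, and O8-C1 reaches half of its change at 57% of that stretch.

In how many stages does the path run? The path runs in one stage.

Back to the two new bonds: how long are C5-C3 and O8-C1 at the close of the stretch, and how strong are they by bond order? The calculation has it that 98% into the stretch of the path in which the bonds change, the electronic energy at B3LYP-D3(BJ)/def2-SVP in the gas phase stands at 23.2 kcal/mol below the complex of the two partners; C5-C3 is 1.61 Å long (bond order 0.95), O8-C1 is 1.60 Å long (0.89).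

The point at 98% of that stretch is not the path's end: its energy stands 13.1 kcal/mol above the minimum at the product end of the path. The step comes with a reaction energy of -36.3 kcal/mol in electronic energy between the minima at the two ends of the path at B3LYP-D3(BJ)/def2-SVP in the gas phase. Oxidised sulfur needs a larger basis than def2-SVP. On the same geometries the more reliable ωB97M-V/def2-TZVP gives this step a reaction energy of -29.1 kcal/mol.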